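In `CN(C)C(=O)[C:9]1=[CH:7][C@@H:1](C)[O:2]1>>CN(C)C(=O)[C:9](/[CH:7]=[CH:1]/C)=[O:2]`, O2-C1 breaks, and three further bonds between atoms already joined change their order. As drawn, from left to right, this step is a four-electron ring opening of a 2H-oxete.

The reactant `C[C@@H:1]1[CH:7]=[C:9](C(=O)N(C)C)[O:2]1` is a four-membered ring of one oxygen and three carbons, with one carbon-carbon double bond inside the ring. Going round it, the ring atoms are C1, O2, C9 and C7. C1 is the saturated ring carbon, a stereocentre that bears one hydrogen and a methyl group besides its bonds to O2 and C7. O2 bridges C1 and C9 with a single bond to each. C9 carries the dimethylamide group, attached through that group's carbonyl carbon, and is joined to C7 by the double bond of the ring. C7 bears one hydrogen beyond its two ring bonds. The dimethylamide group, with two methyl groups on its nitrogen, is drawn unchanged in reactant and product.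

The ring opens at one place: O2-C1 breaks, and C1 and O2 part company while O2 stays on C9. O2-C9 rises to a double bond, C7-C1 rises to a double bond, and C9-C7 drops to a single bond. The product `C/[CH:1]=[CH:7]/[C:9](=[O:2])C(=O)N(C)C` is an open chain. C9 now bears O2 as a ketone oxygen, directly beside the amide carbonyl. C7 and C1 each bear one hydrogen on the new double bond, C1 keeps its methyl group and is a stereocentre no longer, and the methyl group and C9 are drawn trans across that bond.

Both barriers are electronic energies in the gas phase, counted from the reactant at its lowest located minimum, on geometries from B3LYP-D3(BJ)/def2-SVP. This step's barrier is 22.8 kcal/mol at B3LYP/def2-SVP and 22.4 kcal/mol at B3LYP-D3(BJ)/def2-SVP: it moves by -0.4 kcal/mol. For that change the class's median is -0.5 kcal/mol over 206 steps computed alike; eight of ten lie between -0.9 kcal/mol and 0.0 kcal/mol; this step lies inside that span. The class's median move, -0.5 kcal/mol, is small: what counts on a next step of this class computed alike is the allowance: the barrier at B3LYP/def2-SVP with the median added came within 0.5 kcal/mol of the barrier at B3LYP-D3(BJ)/def2-SVP in eight of ten or more of these steps. For this step too the sum came within the allowance: 22.3 kcal/mol, 0.1 kcal/mol from its barrier at B3LYP-D3(BJ)/def2-SVP.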